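Both reactions start from the same molecule, `C=CC#[N+][O-]`, and in both it meets a terminal alkyne. With the ethoxy partner `C#COCC` the reaction as drawn is `C=C[C:5]#[N+:1][O-:8].CCO[C:2]#[CH:9]>>C=C[c:5]1[n:1][o:8][cH:9][c:2]1OCC`. Two bonds form, C5-C2 and O8-C9. The product carries a new ring of five atoms, and the vinyl group stays on it.

One thing differs. The tert-butyl member takes `[CH:9]#[C:2]C(C)(C)C` in place of the ethoxy partner. C2 is one end of the new bond C5-C2, and the varied group sits directly on that atom.

What does this one swap do to the barrier? What follows is electronic energy at ωB97M-V/def2-TZVP on geometries from B3LYP-D3(BJ)/def2-SVP in the gas phase, with each barrier counted from the separated molecules, wherever nothing else is named. As computed, from the tert-butyl member to the ethoxy member the barrier in electronic energy above the separated molecules at ωB97M-V/def2-TZVP//B3LYP-D3(BJ)/def2-SVP in the gas phase goes down by 3.3 kcal/mol, from 19.5 kcal/mol to 16.2 kcal/mol. The calculation adds that the barrier in electronic energy above the separated molecules at B3LYP-D3(BJ)/def2-SVP in the gas phase for the tert-butyl member, 15.1 kcal/mol, is higher than that for the ethoxy member, 11.4 kcal/mol.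

Next come the transition states, where the reacting atoms form a ring of five atoms in each member. By bond order is meant the Wiberg bond order in the IAO basis, by charge the IAO charge, at B3LYP-D3(BJ)/def2-SVP. Where on the path do they stand? The transition state is early in both members.

The group stands on C2. The bond to ask about next is C5-C2, then O8-C9. How far has each come in the two members? The two members are about the same in the share of its change in bond order that C5-C2 has made, the share of its change in bond order that O8-C9 has made and the charge on O8, all at the transition state.

How do the two new bonds stand to each other in the tert-butyl member? At the transition state of the tert-butyl member, C5-C2 and O8-C9 are about equally far along.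

Where does each reaction end, once the ring is closed? The reaction energy in electronic energy between the separate, relaxed molecules of the two sides at ωB97M-V/def2-TZVP//B3LYP-D3(BJ)/def2-SVP in the gas phase for the tert-butyl member, -80.3 kcal/mol, is higher than that for the ethoxy member, -87.6 kcal/mol.

That leaves the charges on the two alkyne carbons. At C2, the atom that carries the group, the calculation finds that the charge on C2 at the transition state of the tert-butyl member, -0.07 e, is more negative than that at the transition state of the ethoxy member, 0.12 e. At C9, the atom that takes up O8, the charge on C9 at the transition state of the tert-butyl member, -0.19 e, is more positive than that at the transition state of the ethoxy member, -0.29 e.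

Does the charge on C9 go along with the barrier in this pair?

In this pair the lower barrier in electronic energy above the separated molecules at ωB97M-V/def2-TZVP//B3LYP-D3(BJ)/def2-SVP in the gas phase goes with the more negative charge on C9 at the transition state.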